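Let us put on the board what the forecaster could see, and what it could not. It had the two drawn structures, `F[C@@H:6]([O:9][CH:2]=[CH2:5])[CH:7]=[CH2:8]` going to `F/[CH:6]=[CH:7]/[CH2:8][CH2:5][CH:2]=[O:9]`, the list of bonds that change, and the chair shape of the path asked about. It had no energy, no length and no bond order from the calculation.

We read the drawing for ourselves. O9 links the vinyl carbons C2 and C5 on one side to the allyl carbons C6, C7 and C8 on the other. C6 also carries the fluorine. C5-C8 forms. O9-C6 breaks. C2-O9 rises to a double bond, and so does C6-C7. C5-C2 drops to a single bond, and C7-C8 drops to a single bond as well. The reacting atoms form a ring of six atoms at the transition state, a chair.

From this the forecaster reasoned about the fluorine on C6. It thought that the pull of fluorine through the sigma framework would work against positive charge on C6. It also reasoned that the lone pairs of fluorine could give into the emptying carbon-oxygen orbital, and, mistakenly, that two heteroatoms on one carbon should weaken the carbon-oxygen bond already in the starting ether, where the anomeric effect in fact shortens and strengthens that bond. The fluorine on an alkene carbon in the product was thought to be comfortably placed. The barrier was therefore expected close to that of the unsubstituted parent, or slightly below it. For the geometry, the forecaster expected a long forming carbon-carbon contact. The breaking carbon-oxygen bond should, in the forecaster's view, be somewhat more stretched than usual, since the fluorine would help it loosen. The forecaster judged that making and breaking would both be about midway.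

Now we turn to the optimised saddle point, and we begin with the geometry. It has a single imaginary frequency of 452i cm-1. Along the new carbon-carbon contact the calculation finds C5-C8 at 2.33 Å at the transition state, on the way to C5-C8 at 1.54 Å at the product end of the path. The blind forecast of 2.32 Å for C5-C8 at the transition state was 0.01 Å too short, which counts as a hit. The other bond starts with O9-C6 at 1.39 Å at the reactant end of the path, and the saddle point has O9-C6 at 1.91 Å at the transition state. On this length, the forecast of 2.02 Å for O9-C6 was 0.11 Å too long, which counts as a hit.

How far have the two bonds come? A word on terms: by bond order is meant the Wiberg bond order in the IAO basis, by charge the IAO charge, at B3LYP-D3(BJ)/def2-SVP. In these terms C5-C8 has made 32% of its change in bond order at the transition state, and O9-C6 has made 58% of its change in bond order. Against the guess that both would be about midway, making falls short of midway and lags behind breaking. We also note that on average the two forming and breaking bonds stand at 45% of their change in bond order. As to where the transition state lies, the blind forecast that the transition state would be central holds: the transition state is central.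

That leaves the height. For what comes next, energies are given in electronic energy at ωB97M-V/def2-TZVP//B3LYP-D3(BJ)/def2-SVP in the gas phase, unless something else is named, and a barrier is counted from the reactant at its lowest located minimum. Across the whole step we have a -12.3 kcal/mol reaction energy in electronic energy between the separate, relaxed molecules of the two sides at ωB97M-V/def2-TZVP//B3LYP-D3(BJ)/def2-SVP in the gas phase. For the climb to the chair, the computed result is a barrier in electronic energy above the reactant at its lowest located minimum at ωB97M-V/def2-TZVP//B3LYP-D3(BJ)/def2-SVP in the gas phase that comes to 36.1 kcal/mol. The blind forecast of 29.0 kcal/mol for the barrier in electronic energy above the reactant at its lowest located minimum at ωB97M-V/def2-TZVP//B3LYP-D3(BJ)/def2-SVP in the gas phase was 7.1 kcal/mol too low.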